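`CC(C)(C)[C@@H]1C[C@:2]2(C)[N:6]=[N:8][C@H:1]1[N:9]=[N:7]2`

Read off the drawing: C2 carries a methyl group and a ring methylene, C1 carries a hydrogen, and the ring carbon next to C1 carries a tert-butyl group, with that carbon and the methylene bonded to each other. The reaction as drawn: `CC(C)(C)[C@@H]1C[C@:2]2(C)[N:6]=[N:8][C@H:1]1[N:9]=[N:7]2>>CC(C)(C)[C@@H]1C[C:2](C)=[N:6][N:8]=[CH:1]1.[N:9]#[N:7]`. The step drawn here, read from left to right, is a retro-Diels-Alder loss of dinitrogen from the bicyclic adduct of an azine and an alkene. The reactant, `CC(C)(C)[C@@H]1C[C@:2]2(C)[N:6]=[N:8][C@H:1]1[N:9]=[N:7]2`, is a bicycle with C1 and C2 as its bridgeheads and three two-atom bridges between them: N6 and N8, N7 and N9, and the two carbons just named. The product side holds two molecules. One is the monocycle `C[C:2]1=[N:6][N:8]=[CH:1][C@H](C(C)(C)C)C1`, a six-membered ring made up of C2, N6, N8, C1 and those same two carbons. The other is dinitrogen, `[N:9]#[N:7]`, made up of N7 and N9. Two bonds break, C2-N7 and N9-C1. No pair of atoms that stood apart in the reactant ends up bonded. C2-N6 rises to a double bond, and C1-N8 rises to a double bond. N6-N8 drops to a single bond. N7-N9, double in the reactant, is triple in the dinitrogen. The two levels differ in how the energy is computed, not in the structures: the geometries are those of B3LYP-D3(BJ)/def2-SVP; by reaction energy is meant the difference between the separate, relaxed molecules of the two sides; the energies are electronic, in the gas phase. For this step the calculation gives a reaction energy of -32.1 kcal/mol at B3LYP-D3(BJ)/def2-SVP and of -35.4 kcal/mol at ωB97M-V/def2-TZVP: the reaction energy shifts by -3.3 kcal/mol. For this class (538 counted steps), shifts run from -3.6 kcal/mol to -2.4 kcal/mol in eight cases of ten, with a median of -3.1 kcal/mol; this step, one of those counted, lies inside that span. As to a further step of the class, the estimate of the reaction energy at ωB97M-V/def2-TZVP is the value at B3LYP-D3(BJ)/def2-SVP less 3.1 kcal/mol; 0.7 kcal/mol is the margin, as far as that span reaches from the median; what the margin covers is the shift's spread among the counted steps, not the error of either level. For this step the rule yields -32.1 kcal/mol less 3.1 kcal/mol, that is -35.2 kcal/mol; the calculation at ωB97M-V/def2-TZVP has -35.4 kcal/mol, a gap of 0.2 kcal/mol, inside the margin.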